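The bonds to be made and broken are named by the labels of `O=[N+]([O-])[c:4]1[c:3]([O:2][CH2:5][CH:1]=[CH2:10])[cH:12][cH:8][cH:9][cH:7]1>>O=[N+]([O-])[C:4]1=[CH:7][CH:9]=[CH:8][C@@H:12]([CH2:10][CH:1]=[CH2:5])[C:3]1=[O:2]`: C12-C10 forms and O2-C5 breaks. Alongside them, C3-O2 rises to a double bond, C5-C1 rises to a double bond and C1-C10 drops to a single bond, and the product `[CH2:5]=[CH:1][CH2:10][C@@H:12]1[CH:8]=[CH:9][CH:7]=[C:4]([N+](=O)[O-])[C:3]1=[O:2]` carries a carbonyl at C3. This is the nitro member, built on `[CH2:10]=[CH:1][CH2:5][O:2][c:3]1[cH:12][cH:8][cH:9][cH:7][c:4]1[N+](=O)[O-]`, with the nitro group on C4. The acetamido member, built on `[CH2:10]=[CH:1][CH2:5][O:2][c:3]1[cH:12][cH:8][cH:9]cc1NC(C)=O`, has the acetamido group on the corresponding ring carbon, the neighbour of C3 that is not C12. There, too, C12-C10 forms and O2-C5 breaks, and the product is `[CH2:5]=[CH:1][CH2:10][C@@H:12]1[CH:8]=[CH:9]C=C(NC(C)=O)[C:3]1=[O:2]`. The carbon with the changed group neither forms nor breaks a bond. It stands next to C3, the atom that carries O2 and is also bonded to C12.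

What does the exchange do to the barrier? And what differs between the two members at the transition state? For the energies, here the level is ωB97M-V/def2-TZVP//B3LYP-D3(BJ)/def2-SVP in the gas phase, energies are told in electronic energy and a barrier is measured from the reactant at its lowest located minimum, save where something else is named. In the calculation, going from the acetamido member to the nitro member raises the barrier in electronic energy above the reactant at its lowest located minimum at ωB97M-V/def2-TZVP//B3LYP-D3(BJ)/def2-SVP in the gas phase by 3.8 kcal/mol, from 36.0 kcal/mol to 39.8 kcal/mol. The optimised structures carry their own energies, and there the barrier in electronic energy above the reactant at its lowest located minimum at B3LYP-D3(BJ)/def2-SVP in the gas phase for the acetamido member, 29.4 kcal/mol, is lower than that for the nitro member, 34.3 kcal/mol.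

Now the transition states, one bond at a time. For what follows, by bond order is meant the Wiberg bond order in the IAO basis, by charge the IAO charge, at B3LYP-D3(BJ)/def2-SVP. O2 stands on C3, beside the carbon with the changed group. The question turns to O2-C5 and to the charges on the carbons at the ends of the two bonds: how do the members compare? Set side by side, the two members are about the same in the share of its change in bond order that O2-C5 has made, the charge on C12, the charge on C5 and the charge on C10, all at the transition state.

Then there is C12-C10, the new bond: how far has it come in each member? C12-C10 has covered 39% of the way to its product bond order at the transition state of the nitro member, and C12-C10 has covered 34% of the way to its product bond order at the transition state of the acetamido member. Each member can also be read on its own, with its two bonds set against each other. O2-C5 is further along than C12-C10 at the transition state of the nitro member, and O2-C5 is further along than C12-C10 at the transition state of the acetamido member. For the place of the saddle point on the path, the transition state is central in both members. As for the end of the step, the reaction energy in electronic energy between the reactant and the product, each at its lowest located minimum at ωB97M-V/def2-TZVP//B3LYP-D3(BJ)/def2-SVP in the gas phase for the acetamido member, 5.1 kcal/mol, is lower than that for the nitro member, 11.0 kcal/mol.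

One reacting atom remains, O2, the atom that parts from C5. The calculation finds that the charge on O2 at the transition state of the nitro member, -0.42 e, is more positive than that at the transition state of the acetamido member, -0.46 e. Does the charge on O2 at the transition state go along with the barrier here?

In this pair the lower barrier in electronic energy above the reactant at its lowest located minimum at ωB97M-V/def2-TZVP//B3LYP-D3(BJ)/def2-SVP in the gas phase goes with the more negative charge on O2 at the transition state.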